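`Cl[C:8]#[N+:7][N-:3]c1ccccc1.N#Cc1cccc([C:5]#[CH:2])c1`

Five reacting atoms make up the ring in which the bonds change: C8, N7 and N3 from one partner, C5 and C2 from the other. The reaction as drawn is `Cl[C:8]#[N+:7][N-:3]c1ccccc1.N#Cc1cccc([C:5]#[CH:2])c1>>N#Cc1cccc(-[c:5]2[n:3](-c3ccccc3)[n:7][c:8](Cl)[cH:2]2)c1`. The step drawn here, read from left to right, is a 1,3-dipolar cycloaddition of a nitrile imine to an alkyne. One partner, `Cl[C:8]#[N+:7][N-:3]c1ccccc1`, is an open chain of three atoms: C8 carries the chlorine and is joined to N7 by a triple bond, N7 bears a formal positive charge, and N3, which bears a formal negative charge, carries the phenyl group. The other partner, `N#Cc1cccc([C:5]#[CH:2])c1`, holds C5 and C2 in a carbon-carbon triple bond at the end of the molecule: C2 bears the hydrogen, and C5 is attached to a benzene ring that also carries the cyano group. In the drawn product, `N#Cc1cccc(-[c:5]2[n:3](-c3ccccc3)[n:7][c:8](Cl)[cH:2]2)c1`, C8 is bonded to C2 and N3 to C5. Two bonds form, C8-C2 and N3-C5, and no bond is lost outright: N7 and N3 stay joined, and so do C8 and N7, and C5 and C2. The ring that results has five atoms, two of them adjacent nitrogens, and it keeps the chlorine on C8, the phenyl group on N3 and the cyano-bearing benzene ring on C5. Each alkyne carbon thus gains one ring bond to the other partner: C2 to the carbon that bears chlorine, C5 to the nitrogen that bears phenyl.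

The path can now be followed from the reactant end toward the product end, with C8-C2 and N3-C5 as the bonds to watch. The bond orders are of Wiberg's kind, in the IAO basis. The setting, unless another is named: electronic energy, B3LYP-D3(BJ)/def2-SVP, the gas phase; a barrier is measured from the complex of the two partners. Where does the transition state lie? The transition state comes at 13% of the stretch of the path in which the bonds change. The atoms to look at there are C8 and C2, then N3 and C5: the point at 13% of the stretch of the path in which the bonds change has an electronic energy at B3LYP-D3(BJ)/def2-SVP in the gas phase of 5.7 kcal/mol above the complex of the two partners, with 2.30 Å for C8-C2 (bond order 0.22), 2.81 Å for N3-C5 (0.09). How high is the barrier? The path carries a 5.7 kcal/mol barrier at B3LYP-D3(BJ)/def2-SVP in the gas phase, in electronic energy, above the complex of the two partners. Beside it stands a 9.7 kcal/mol barrier at ωB97M-V/def2-TZVP//B3LYP-D3(BJ)/def2-SVP in the gas phase, in electronic energy, above the complex of the two partners. Is the transition state early or late? Early or late is judged here by the bond orders: on average the two forming bonds have come 12% of their way at the transition state (early under 40%, late over 60%), which makes it early; the place on the way, in per cent of the stretch, is a second measure. Do C8-C2 and N3-C5 change together or one after the other? Along the path N3-C5 lags behind C8-C2. C8-C2 has made half of its change by 35% of the stretch of the path in which the bonds change, and N3-C5 has made half of its change by 68% of that stretch. The path has a single stage. The bonds to look at next are C8-C2 and N3-C5: the point at 50% of the stretch of the path in which the bonds change has an electronic energy at B3LYP-D3(BJ)/def2-SVP in the gas phase of 18.2 kcal/mol below the complex of the two partners, with 1.61 Å for C8-C2 (bond order 0.94), 2.43 Å for N3-C5 (0.37). The point at 50% of that stretch is not the path's end: its energy stands 83.4 kcal/mol above the minimum at the product end of the path. The step as drawn has a -101.6 kcal/mol reaction energy at B3LYP-D3(BJ)/def2-SVP in the gas phase, in electronic energy, between the minima at the two ends of the path.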